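Question: what does the step `C[C:5]#[N+:2][N-:4]/[CH:7]=[N:1]/c1cccc(C#N)c1>>C[c:5]1[n:2][n:4][cH:7][n:1]1-c1cccc(C#N)c1` change in its bonds, and where does it stand in its class?

A methyl group sits on C5, and a phenyl ring with a cyano group meta to N1 sits on N1. As drawn, from left to right, this step is a ring closure of an N-imidoyl nitrile imine to a 4H-1,2,4-triazole.

The molecule on the left is an open chain between C5 and N1, and it carries two formal charges, positive on N2 and negative on N4. C5 is triple-bonded to N2, N2 and N4 are joined by a single bond, N4 and C7 by another, and C7, which bears one hydrogen, is double-bonded to N1. The molecule on the right is a neutral five-membered ring of three nitrogens and two carbons. C5-N1 is the one new bond, it closes the ring, and no link between two atoms is gone. Around that new bond the drawn bonds shift: C5-N2 drops to a double bond, N4-C7 rises to a double bond, and C7-N1 drops to a single bond. N1 is bonded to two carbons on the left; on the right it is bonded to three, namely C5, C7 and the phenyl carbon.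

Both levels are run on one set of geometries, from B3LYP-D3(BJ)/def2-SVP; all energies are electronic energies in the gas phase; a reaction energy is the difference between the reactant and the product, each at its lowest located minimum. At B3LYP/def2-SVP this step's reaction energy is -42.8 kcal/mol; at B3LYP-D3(BJ)/def2-SVP it is -45.9 kcal/mol: the reaction energy shifts by -3.1 kcal/mol. For this class (65 counted steps), the median shift is -2.8 kcal/mol, with eight of ten between -3.2 kcal/mol and -1.8 kcal/mol; among those counted, this step lies inside that span. On a further step of the class, its reaction energy at B3LYP/def2-SVP less 2.8 kcal/mol stands for the one at B3LYP-D3(BJ)/def2-SVP, usually to within 1.0 kcal/mol, that span's farthest reach from its median; what the margin covers is the shift's spread among the counted steps, not the error of either level. On this step: -42.8 kcal/mol less 2.8 kcal/mol gives -45.6 kcal/mol; the calculation at B3LYP-D3(BJ)/def2-SVP has -45.9 kcal/mol; the two values lie 0.3 kcal/mol apart, inside the margin; if the 2.8 kcal/mol is left out, the gap comes to 3.1 kcal/mol.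

How often such an estimate holds was counted on some computed cases of the class; for further cases it may hold less often.

With the geometries unchanged, a better level, ωB97M-V/def2-TZVP, gives this step a reaction energy of -53.5 kcal/mol.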